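The bonds to make and break all sit in the labels of `COC(=O)[c:9]1c(=O)o[cH:8][cH:6][cH:4]1.COC(=O)O[CH:7]=[CH2:2]>>COC(=O)O[C@H:7]1[C@H:8]2OC(=O)[C@:9](C(=O)OC)([CH:4]=[CH:6]2)[CH2:2]1`. The step drawn here, read from left to right, is a Diels-Alder reaction of a 2-pyrone with an alkene. Two bonds form: C9-C2 and C8-C7. Nothing on the list breaks outright. Four bonds change order: C9-C4 drops to a single bond, C6-C8 drops to a single bond, C2-C7 drops to a single bond, and C4-C6 rises to a double bond.

Now the partners. The pyrone `COC(=O)[c:9]1[cH:4][cH:6][cH:8]oc1=O` is a six-membered ring of five carbons and one oxygen. Going round it as drawn: C9, the ring carbonyl carbon, the ring oxygen, C8, C6, C4, and back to C9. Written with localised double bonds, it has C9-C4 and C6-C8 as its two ring double bonds, linked through the single bond C4-C6, so the reacting carbon chain runs C9, C4, C6, C8. C9 carries a methyl ester group and has the ring carbonyl carbon as its other ring neighbour. C8 carries one hydrogen and is bonded to the ring oxygen. C4 and C6 carry one hydrogen each. The alkene `[CH2:2]=[CH:7]OC(=O)OC` is vinyl methyl carbonate: C7 bears one hydrogen and the oxygen of the methyl carbonate group, and C2 is a methylene end. C2 bonds to the ester-bearing C9, and C7 bonds to C8, the carbon on the ring oxygen.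

New in the product is a six-membered carbon ring, C9, C4, C6, C8, C7, C2, with C4-C6 as its double bond. The lactone now spans C8 and C9 as a two-atom bridge, which makes the product bicyclic. C9 has become a quaternary carbon, and C7 bears its carbonate oxygen as a ring substituent.

Electronic energies in the gas phase, barriers from the separated molecules; both levels on geometries from B3LYP-D3(BJ)/def2-SVP. 22.8 kcal/mol at M06-2X/def2-TZVP, 22.6 kcal/mol at ωB97M-V/def2-TZVP: this step's barrier moves by -0.2 kcal/mol between the two. For that change the class's median is 0.0 kcal/mol over 31 steps computed alike; eight of ten lie between -0.4 kcal/mol and +0.5 kcal/mol; this step lies inside that span. The class's median move, 0.0 kcal/mol, is small: what counts on a next step of this class computed alike is the allowance: the barrier at M06-2X/def2-TZVP with the median added came within 0.5 kcal/mol of the barrier at ωB97M-V/def2-TZVP in eight of ten or more of these steps. On this step itself 22.8 kcal/mol with the median added gives 22.8 kcal/mol, 0.2 kcal/mol from the 22.6 kcal/mol at ωB97M-V/def2-TZVP: within that allowance.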